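Which bonds have to be made and broken in `[CH:5]#[N+:1][NH-:8].C/[CH:4]=[CH:9]/C=O>>C[C@H:4]1[NH:8][N:1]=[CH:5][C@@H:9]1C=O`? As drawn, from left to right, this step is a 1,3-dipolar cycloaddition of a nitrile imine to an alkene. You make two bonds: C5-C9 and N8-C4. And what do you give up? C9-C4 drops to a single bond, and C5-N1, a triple bond in the nitrile imine, stands as a double bond in the product. What sits at the reacting atoms? C5 is a terminal carbon with one hydrogen, and N8 carries one hydrogen and the formal negative charge, while the formal positive charge rests on N1, the atom between them. On the alkene, C4 bears a methyl group and C9 an aldehyde group. In the product, C4, N8, N1, C5 and C9 make up a ring of five atoms that carry no formal charge, and C4 and C9 are stereocentres. As its zero a barrier has the separated molecules; barriers are told in electronic energy, at B3LYP-D3(BJ)/def2-SVP; every structure stays as optimised in the gas phase; a solvent model changes the energy alone. For this step the calculation gives a barrier of 2.9 kcal/mol in the gas phase and of 4.1 kcal/mol in a conductor-like polarizable continuum model of toluene, a shift of +1.2 kcal/mol with the change of medium. With 217 steps of this class counted, the shift of the barrier has +1.2 kcal/mol as its median and +0.8 kcal/mol to +1.7 kcal/mol as the span of eight in ten; this step belongs to those counted and lies within that span. If a further step of this class is in question, the class's rule gives that step's barrier in the conductor-like model of toluene as the one in the gas phase plus 1.2 kcal/mol, plus or minus 0.5 kcal/mol (so far does the span reach from its median); the margin tells how well the one medium's barrier can stand in for the other's, nothing on the continuum model's accuracy. Put to this step, the rule gives 2.9 kcal/mol plus 1.2 kcal/mol, or 4.1 kcal/mol: to the tenth the barrier computed in the conductor-like model of toluene; the barrier in the gas phase, left as it is, lies 1.2 kcal/mol from the value computed in the conductor-like model of toluene.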